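The bonds to be made in `CC[C:2]#[N+:4][O-:9].CO[C:5]1=[CH:8]CCC1=O>>CC[C:2]1=[N:4][O:9][C@@:5]2(OC)C(=O)CC[C@@H:8]12` are C2-C8 and O9-C5. The step drawn here, read from left to right, is a 1,3-dipolar cycloaddition of a nitrile oxide to an alkene. The first partner, `CC[C:2]#[N+:4][O-:9]`, is a chain of three reacting atoms: C2, N4 and O9. C2 carries an ethyl group and is joined to N4 by a triple bond; N4 bears a formal positive charge, and O9, the terminal atom of the chain, bears a formal negative charge. The second partner, `CO[C:5]1=[CH:8]CCC1=O`, is a carbocycle of five atoms with its double bond between C5 and C8. C5 carries a methoxy group and is also bonded to the ring's ketone carbon, and it has no hydrogen. C8 carries one hydrogen and is bonded to a ring methylene. A second methylene links that one to the ketone carbon. The pairing as drawn joins C2 to the hydrogen-bearing alkene carbon C8, and O9 to the methoxy-bearing alkene carbon C5. C2-N4 drops from a triple to a double bond, and C5-C8 drops to a single bond. The product, `CC[C:2]1=[N:4][O:9][C@@:5]2(OC)C(=O)CC[C@@H:8]12`, has a new five-membered ring made of C2, N4, O9, C5 and C8, fused to the original carbocycle along C5-C8. In it, N4 and O9 carry no formal charge, C5 holds O9 beside its methoxy group, and C8 holds C2 beside its hydrogen. Both C5 and C8 are drawn as stereocentres. The ketone group and the two ring methylenes stand as they did in the second partner.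
Gas phase, electronic energies, barriers from the separated molecules; the geometries come from B3LYP-D3(BJ)/def2-SVP. From B3LYP-D3(BJ)/def2-SVP to ωB97M-V/def2-TZVP this step's barrier goes from 4.7 kcal/mol to 11.9 kcal/mol: by +7.2 kcal/mol. Eight of ten of the 1,455 steps of its class computed alike show a move between +3.8 kcal/mol and +5.7 kcal/mol, with a median of +4.9 kcal/mol: this step lies over the upper end of that span. For a next step of this class computed alike: add the class's median to the barrier at B3LYP-D3(BJ)/def2-SVP and allow for 1.1 kcal/mol: in eight of ten or more of these steps the sum lay that near the barrier at ωB97M-V/def2-TZVP. For this step the sum did not come within the allowance: 9.6 kcal/mol, 2.3 kcal/mol from its barrier at ωB97M-V/def2-TZVP; without the median added the miss is 7.2 kcal/mol; this step is one of the 1,455 steps counted.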